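`CC(C)(C)c1cnc[c:7]([N:8]=[N+:6]=[N-:1])[n:3]1`

The ring nitrogen N3 stands between two carbons. One of them, C7, carries the azide group through N8; the other bears the tert-butyl group. The azide chain runs from N8 through N6 to the terminal N1, with a formal positive charge on N6 and a formal negative charge on N1. The reactant has a six-membered ring that holds two nitrogen atoms.

The step as drawn is `CC(C)(C)c1cnc[c:7]([N:8]=[N+:6]=[N-:1])[n:3]1>>CC(C)(C)c1cnc[c:7]2[n:8][n:6][n:1][n:3]12`. As drawn, from left to right, this step is an azide-tetrazole ring closure. The N3-N1 bond forms, and C7, N8, N6, N1 and N3 then stand in one ring. The product has a five-membered ring fused to the six-membered ring, and the formal charges of the azide chain are gone.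

How high is the saddle point between these two structures? And what is meant by that height: which kind of energy, and counted from where?

Unless something else is named, an energy here is an electronic energy at ωB97M-V/def2-TZVP on geometries from B3LYP-D3(BJ)/def2-SVP in the gas phase and a barrier is counted from the reactant at its lowest located minimum. Electronic energy comes first, and the step has a barrier of 19.9 kcal/mol above the reactant at its lowest located minimum, in electronic energy at ωB97M-V/def2-TZVP//B3LYP-D3(BJ)/def2-SVP in the gas phase. Zero-point energy is the next term, and with it the step has a barrier of 19.5 kcal/mol above the reactant at its lowest located minimum, in electronic energy with zero-point energy at ωB97M-V/def2-TZVP//B3LYP-D3(BJ)/def2-SVP in the gas phase. Enthalpy gives the step a barrier of 18.8 kcal/mol above the reactant at its lowest located minimum, in enthalpy at ωB97M-V/def2-TZVP//B3LYP-D3(BJ)/def2-SVP in the gas phase. As a shift, at B3LYP-D3(BJ)/def2-SVP in the gas phase, enthalpy in place of electronic energy lowers the barrier, counted from the reactant at its lowest located minimum, by 1.1 kcal/mol. Free energy comes next, with a barrier of 20.6 kcal/mol above the reactant at its lowest located minimum, in free energy (harmonic, 1 atm) at ωB97M-V/def2-TZVP//B3LYP-D3(BJ)/def2-SVP in the gas phase. As a shift, at B3LYP-D3(BJ)/def2-SVP in the gas phase, free energy (harmonic, 1 atm) in place of electronic energy moves the barrier, counted from the reactant at its lowest located minimum, by 0.7 kcal/mol: the two values count as about the same.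

The treatment of low modes after Grimme gives each vibration an entropy between that of a harmonic oscillator and that of a free rotor, closer to the rotor the softer the vibration, while zero-point energy and enthalpy stay harmonic. With that treatment the free energy gives a barrier of 20.3 kcal/mol above the reactant at its lowest located minimum, in free energy (low modes after Grimme, 1 atm) at ωB97M-V/def2-TZVP//B3LYP-D3(BJ)/def2-SVP in the gas phase. The standard state comes last among the kinds of energy. For the harmonic count, the step then has a barrier of 20.6 kcal/mol above the reactant at its lowest located minimum, in free energy (harmonic, 1 M) at ωB97M-V/def2-TZVP//B3LYP-D3(BJ)/def2-SVP in the gas phase. For the count with low modes, the step has a barrier of 20.3 kcal/mol above the reactant at its lowest located minimum, in free energy (low modes after Grimme, 1 M) at ωB97M-V/def2-TZVP//B3LYP-D3(BJ)/def2-SVP in the gas phase.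

One further starting point remains: the minimum at the reactant end of the path. Taken from there, the step has a barrier of 19.9 kcal/mol above the minimum at the reactant end of the path, in electronic energy at ωB97M-V/def2-TZVP//B3LYP-D3(BJ)/def2-SVP in the gas phase.

The step ends with a reaction energy of -3.3 kcal/mol between the minima at the two ends of the path, in electronic energy at ωB97M-V/def2-TZVP//B3LYP-D3(BJ)/def2-SVP in the gas phase. The calculation also has a reaction energy of 2.2 kcal/mol between the minima at the two ends of the path, in electronic energy at B3LYP-D3(BJ)/def2-SVP in the gas phase.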